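`C[Si:8](C)(C)[C:4](c1ccc(F)cc1)=[O:9]`

Three methyl groups sit on silicon Si8, and Si8 is bonded directly to the carbonyl carbon C4 in the reactant of `C[Si:8](C)(C)[C:4](c1ccc(F)cc1)=[O:9]>>C[Si:8](C)(C)[O:9][C:4]c1ccc(F)cc1`. The molecule is a ketone with this trimethylsilyl group in the place of one of the two carbon groups on the carbonyl carbon. The other group on C4 is a phenyl ring with a fluorine atom para to C4. The carbonyl oxygen O9 is joined to C4 by a double bond and has no other neighbour, and Si8 and O9 stand on the same atom, C4, one atom apart. The reactant contains no silicon-oxygen bond. In this step silicon moves across the carbon-oxygen unit: the Si8-C4 bond breaks, the Si8-O9 bond forms, and C4-O9 drops to a single bond. The product is a siloxycarbene, neutral as drawn. O9 now bears the trimethylsilyl group, and C4 has two bonds, one to O9 and one to the fluorophenyl ring.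

A card (the numbers of one class's reactions, counted together) of this reaction's class rests on 48 reactions that we have computed ourselves; each is, as drawn, a 1,2-shift of silicon from carbon to oxygen in an acylsilane; they all start from an acylsilane with three hydrogens or three methyl groups on silicon, or an acetylsilane with two hydrogens and a carbon group on silicon. At ωB97M-V/def2-TZVP//B3LYP-D3(BJ)/def2-SVP in the gas phase, all energies are electronic; a barrier counts from the minimum at the reactant end of the path. Half of the card's barriers lie under 29.3 kcal/mol, half over it; the middle eight tenths reach from 27.7 kcal/mol to 30.5 kcal/mol. The card's test on itself: each member is left out in turn and given the median of the others; the mean absolute error is 0.9 kcal/mol, and 85% of the estimates lie within two kcal/mol. Without this reaction in the count the card's median, its estimate, is 29.3 kcal/mol. For this reaction the calculation gives a barrier of 28.1 kcal/mol. This barrier lies inside the span in which eight of ten of the card's barriers lie. At 1.2 kcal/mol too high, the estimate's miss is larger than the card's mean error of 0.9 kcal/mol. At the saddle point, the card has Si8-O9 between 1.81 Å and 1.89 Å in eight of ten reactions and estimates 1.84 Å; calculated: 1.88 Å; the card has Si8-C4 between 2.04 Å and 2.09 Å in eight of ten reactions and estimates 2.06 Å; calculated: 2.04 Å.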